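Two bonds have to be made in `C=C/C=C/[c:4]1o[cH:7][cH:6][cH:3]1.C=CC(=O)[CH:1]=[CH2:8]>>C=C/C=C/[C@:4]12O[C@H:7]([CH:6]=[CH:3]1)[C@@H:1](C(=O)C=C)[CH2:8]2`: C4-C8 and C7-C1. As drawn, from left to right, this step is a Diels-Alder reaction.

Read from the structures, C4 and C7 are the two ring carbons next to the oxygen in `C=C/C=C/[c:4]1[cH:3][cH:6][cH:7]o1`, and C4 carries the open chain of four carbons. C8 is the methylene end of one vinyl group of `C=CC(=O)[CH:1]=[CH2:8]`, and C1 is the carbon of that group joined to the carbonyl carbon. On the way to `C=C/C=C/[C@@:4]12[CH:3]=[CH:6][C@@H:7](O1)[C@@H:1](C(=O)C=C)[CH2:8]2`, C8-C1 drops to a single bond, C4-C3 and C6-C7 drop to single bonds, and C3-C6 rises to a double bond. The ring oxygen stays, as a bridge between C4 and C7, and a six-membered carbon ring runs through C4, C8, C1, C7, C6 and C3.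

The saddle point between the two sides was optimised at B3LYP-D3(BJ)/def2-SVP in the gas phase, as were the minima on both sides; every other level here is a single point on those structures. At that saddle point the reacting atoms form a ring of six atoms, and its shape is exo, with the ketone's carbonyl group s-cis to the reacting C8-C1 double bond. How high is the barrier at this saddle point, and how far does the number differ from level to level? What does the reaction energy come to at each level? Energies are given in electronic energy at B3LYP-D3(BJ)/def2-SVP in the gas phase and a barrier is counted from the separated molecules, unless something else is named.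

Three other levels are set beside the geometry's own, and the shifts come first. Set against B3LYP-D3(BJ)/def2-SVP, B3LYP/6-31G(d)//B3LYP-D3(BJ)/def2-SVP raises the barrier, counted from the separated molecules, by 8.6 kcal/mol; both barriers are in electronic energy in the gas phase. The name of the next level differs from the geometry's own in its basis set alone, and set against B3LYP-D3(BJ)/def2-SVP, B3LYP-D3(BJ)/def2-TZVP//B3LYP-D3(BJ)/def2-SVP raises the barrier, counted from the separated molecules, by 3.3 kcal/mol; both barriers are in electronic energy in the gas phase. The name of the third keeps the basis set and carries another functional, and set against B3LYP-D3(BJ)/def2-SVP, ωB97X-D/def2-SVP//B3LYP-D3(BJ)/def2-SVP moves the barrier, counted from the separated molecules, by 0.5 kcal/mol: the two values count as about the same; both barriers are in electronic energy in the gas phase.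

Now the barriers themselves, with the geometry's own level at the head and the others in the same order. Keeping the structures of the saddle point and of the minima on both sides as B3LYP-D3(BJ)/def2-SVP gave them, the barrier in electronic energy above the separated molecules in the gas phase is 18.0 kcal/mol at B3LYP-D3(BJ)/def2-SVP, 26.6 kcal/mol at B3LYP/6-31G(d), 21.3 kcal/mol at B3LYP-D3(BJ)/def2-TZVP and 18.5 kcal/mol at ωB97X-D/def2-SVP.

The reaction energies remain, on those same structures. For the step as drawn, the calculation arrives at a -3.1 kcal/mol reaction energy at B3LYP-D3(BJ)/def2-SVP in the gas phase, in electronic energy, between the separate, relaxed molecules of the two sides. Beside it stands a 4.2 kcal/mol reaction energy at B3LYP/6-31G(d)//B3LYP-D3(BJ)/def2-SVP in the gas phase, in electronic energy, between the separate, relaxed molecules of the two sides. Then comes a 1.2 kcal/mol reaction energy at B3LYP-D3(BJ)/def2-TZVP//B3LYP-D3(BJ)/def2-SVP in the gas phase, in electronic energy, between the separate, relaxed molecules of the two sides. The last value is a -10.7 kcal/mol reaction energy at ωB97X-D/def2-SVP//B3LYP-D3(BJ)/def2-SVP in the gas phase, in electronic energy, between the separate, relaxed molecules of the two sides. Outside that comparison, ωB97M-V/def2-TZVP, which benchmarks usually find more accurate, gives this step a barrier of 18.8 kcal/mol and a reaction energy of -10.3 kcal/mol on the same geometries. In electronic energy the step is therefore downhill, not uphill.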